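At the reactant end of the path, every bond of the reactant stands as drawn, and the step as labelled is `C[Se@:9](=[O:5])[C@:1]1(C2CCCC2)CC[CH2:3]1>>C[Se:9][OH:5].C1CCC([C:1]2=[CH:3]CC2)C1`. The reactant `C[Se@](=O)C1(C2CCCC2)CCC1` holds a four-membered carbon ring and a cyclopentyl group. C1 is the ring carbon that bears the cyclopentyl group, and it also bears Se9. Se9 carries a methyl group and the oxygen O5. C3, a ring neighbour of C1, bears the hydrogen H3.

As drawn, from left to right, this step is a selenoxide syn elimination.

On the right of the arrow stand two species. In `C[Se:9][OH:5]`, the former H3 is bonded to O5, and O5 to Se9, which keeps its methyl group. In `[CH:3]1=[C:1](C2CCCC2)CC1`, the carbon ring remains, with the cyclopentyl group still on C1. Reading the two sides against each other, H3-O5 forms, H3-C3 breaks and C1-Se9 breaks. C3-C1 rises to a double bond, and Se9-O5 drops to a single bond.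

Two conventions serve for all that comes next. Unless the sentence names something else, read every energy as electronic energy at B3LYP-D3(BJ)/def2-SVP in the gas phase and every barrier as measured from the minimum at the reactant end of the path. Likewise, bond orders are Wiberg bond orders in the IAO basis.

Along the path, the atoms to watch are H3, O5, C3, C1 and Se9. In the calculation, the point at 27% of the stretch of the path in which the bonds change has an electronic energy at B3LYP-D3(BJ)/def2-SVP in the gas phase of 12.2 kcal/mol above the minimum at the reactant end of the path, with 1.77 Å for H3-O5 (bond order 0.10), 1.12 Å for H3-C3 (0.83), 2.40 Å for C1-Se9 (0.63).

Where on the path does the transition state lie? The transition state is reached at 50% of the stretch of the path in which the bonds change.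

How high is it? The climb comes out as a 19.7 kcal/mol barrier at B3LYP-D3(BJ)/def2-SVP in the gas phase, in electronic energy, above the minimum at the reactant end of the path. Beside it stands a 27.6 kcal/mol barrier at ωB97M-V/def2-TZVP//B3LYP-D3(BJ)/def2-SVP in the gas phase, in electronic energy, above the minimum at the reactant end of the path.

How far have the forming and breaking bonds come at that point? The three forming and breaking bonds have made 49% of their change in bond order at the transition state, on average: by that measure (under 40% early, over 60% late) it is central; where it lies on the way, in per cent of the stretch, is another measure.

Do H3-C3 and H3-O5 change together, or one after the other? Along the path H3-C3 and H3-O5 change together. The path runs in one stage.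

How do C1-Se9 and H3-C3 stand against each other at the transition state? At the transition state, C1-Se9 and H3-C3 are about equally far along.

And where does C1-Se9 reach the midpoint of its change? C1-Se9 has made half of its change by 49% of the stretch of the path in which the bonds change.

Beyond the transition state, the atoms to look at are the same: H3 with O5 and C3, and C1 with Se9. Here, the point at 98% of the stretch of the path in which the bonds change has an electronic energy at B3LYP-D3(BJ)/def2-SVP in the gas phase of 3.6 kcal/mol above the minimum at the reactant end of the path, with 0.98 Å for H3-O5 (bond order 0.80), 1.93 Å for H3-C3 (0.07), 2.93 Å for C1-Se9 (0.06).

The path goes on beyond the point at 98% of that stretch: the energy there is still 6.1 kcal/mol above the minimum at the product end of the path. The calculation gives a reaction energy of -2.5 kcal/mol at B3LYP-D3(BJ)/def2-SVP in the gas phase, in electronic energy, between the minima at the two ends of the path.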